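`[Pd+:4]<-1(<-[n:3]2c(-c3cccc[n:6]13)cccc2)[CH2:2][CH2:5]c1c(C)c(c(O)cc1C)C1=NN[C@@H](c2ccc(cc2)OC)C1`

Next to Pd4 sit the ring nitrogens N3 and N6 and the methylene carbon C2, and C2-C5 leads to an aryl ring with methyl groups on both sides of its link to C5, along with a hydroxyl and a pyrazoline ring bearing a methoxyphenyl group. The step reads: `[Pd+:4]<-1(<-[n:3]2c(-c3cccc[n:6]13)cccc2)[CH2:2][CH2:5]c1c(C)c(c(O)cc1C)C1=NN[C@@H](c2ccc(cc2)OC)C1>>[PdH+:4]<-1<-2(<-[n:6]3c(cccc3)-c3[n:3]2cccc3)<-[CH2:2]=[CH:5]1c1c(c(c(cc1C)O)C1=NN[C@H](C1)c1ccc(OC)cc1)C`. The drawing shows a beta-hydride elimination at cationic palladium. The ligands on Pd4 at the start include bipyridine. The source of the structures and energies is OrbMol v2 (a neural network potential). Arrows in the drawing mark ligand atoms that lend electrons to the metal, and arrows from neighbouring carbons stand for one side-on hold. As drawn, Pd4-H5 forms, and C5-H5 breaks; C5 joins Pd4 as part of the bound alkene. The drawing omits it, but at the start H5 and C5 are already held by Pd4, an agostic contact. On Pd4, C2 lies opposite N3 at the start and the former H5 opposite N6 at the end, and no rearranged form was calculated. The whole carries one positive charge in all, with no counterion.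

The forecaster had the drawing, the type of step and a note on the start, and no number. It reasoned that the vacant site on the cation was already filled by the C5-H5 bond, so most of the cost of bringing H5 to the metal had been paid, and only a short slide from carbon to palladium within a tight ring remained. It judged that electrophilic cationic palladium, with a weakly donating partner on the nitrogens, would cleave the stretched C5-H5 bond easily, and it settled on a small barrier. It seated the new hydride opposite a pyridine nitrogen, a tolerable place, with C2 and C5 as a side-on alkene opposite the other nitrogen. It then argued that the methyl groups flanking the aryl ring turned that ring out of the alkene plane, and that the ring's bulk weakened the side-on hold at C5, which left the product slightly uphill of the agostic alkyl. From a mildly uphill step it concluded that the saddle point came late, with Pd4-H5 almost finished and C5-H5 greatly stretched.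

Now the calculation. OrbMol v2 was fitted to ωB97M-V/def2-TZVPD; a small network trained at that level on similar steps corrected its electronic energies. Zero-point energy is missing from the electronic energies, and a hydrogen moves in this step. Barriers count from the starting form, in gas-phase electronic energy, if nothing else is said. The step has to cross a 4.7 kcal/mol barrier in electronic energy. The path was traced from a single starting conformer. The guess for the barrier in electronic energy, 5.0 kcal/mol, ended up 0.3 kcal/mol too high. Beside it stands a barrier that comes to 4.9 kcal/mol in free energy (298 K, one atmosphere, low modes after Grimme). The thermal terms come from the potential without the correction. Counted from the start, the final form is 3.5 kcal/mol lower in electronic energy. On end minus start in electronic energy the forecaster offered 4.0 kcal/mol, which is 7.5 kcal/mol too high. The free energy of the step at 298 K comes to -3.3 kcal/mol.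

The geometry comes next, starting with the hydrogen in transit. In the reactant form C5-H5 is 1.24 Å, at the saddle point 1.80 Å. The guess for C5-H5 at the saddle point, 1.48 Å, came out 0.32 Å too short. Pd4-H5 moves from 1.53 Å in the transition state to 1.51 Å in the product form. The forecast of 1.60 Å for Pd4-H5 at the saddle point ended up 0.07 Å too long.

The other contacts on the metal and the chain read as follows. In the reactant form Pd4-C5 is 2.28 Å, at the transition state 2.31 Å. In the reactant form Pd4-C2 is 1.99 Å, at the saddle point 2.10 Å, in the product form 2.19 Å. Pd4-N3 moves from 2.14 Å through 2.09 Å at the transition state to 2.08 Å. Pd4-N6 reads 2.15 Å at the transition state, against 2.08 Å in the reactant form and 2.19 Å in the product form. C2-C5 is 1.48 Å in the reactant form, 1.40 Å at the saddle and 1.37 Å in the product form. The angle C2-Pd4-N6 reads 98° at the saddle, against 106° in the reactant form and 106° in the product form. The remaining steps of the cycle were left out.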